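`CC[C:9]1=[CH:3][CH2:5][S:6](=O)(=O)[C@@H:1]1c1ccccc1`

Both reactants are five-membered cyclic sulfones in which S6 carries two oxygens and is bonded to C1 and to C5. C1 bears a phenyl group and C5 is a methylene carbon. C3 is joined to C9 by a double bond, and C9, which is also bonded to C1, carries the one group that differs: ethyl in `CC[C:9]1=[CH:3][CH2:5][S:6](=O)(=O)[C@@H:1]1c1ccccc1`, and in `O=[S:6]1(=O)[CH2:5][CH:3]=[C:9](c2ncco2)[C@@H:1]1c1ccccc1` oxazol-2-yl, attached through its carbon between nitrogen and oxygen. In the step, C1-S6 and C5-S6 break and sulfur dioxide leaves. C9-C1 rises to a double bond, C3-C9 drops to a single bond and C5-C3 rises to a double bond, and this leaves a diene. The varied group sits on an atom whose two ring bonds change their order, and that atom is next to C1, which loses its bond to S6.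

From the structures one would expect the ethyl group to stabilise the alkene of the reactant and the diene of the product about equally. The forecaster reasoned that the oxazol-2-yl ring would join a longer conjugated array as the ring opens, and that its electron-accepting character would stabilise the polarization of the lengthening carbon-sulfur bonds. The forecaster thought that much of this conjugation would already be present in the reactant, and that only the increment would count. The forecaster concluded that the oxazol-2-yl member would have the lower barrier, by a margin that this increment would set.

What follows is electronic energy at ωB97M-V/def2-TZVP on geometries from B3LYP-D3(BJ)/def2-SVP in the gas phase wherever nothing else is named, with each barrier counted from the reactant at its lowest located minimum. The blind forecast that the oxazol-2-yl member would have the lower barrier holds: the barrier in electronic energy above the reactant at its lowest located minimum at ωB97M-V/def2-TZVP//B3LYP-D3(BJ)/def2-SVP in the gas phase for the oxazol-2-yl member, 34.0 kcal/mol, is lower than that for the ethyl member, 36.4 kcal/mol. On the size of the gap, the blind forecast of 2.0 kcal/mol for the gap by which the oxazol-2-yl member would lie below the other, both barriers taken in electronic energy above the reactant at its lowest located minimum at ωB97M-V/def2-TZVP//B3LYP-D3(BJ)/def2-SVP in the gas phase, came out 0.4 kcal/mol too small, which counts as a hit. In the calculation, the barrier in electronic energy above the reactant at its lowest located minimum at ωB97M-V/def2-TZVP//B3LYP-D3(BJ)/def2-SVP in the gas phase of the ethyl member lies 2.4 kcal/mol above that of the oxazol-2-yl member.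

The two transition states can now be read bond by bond. The group on C9 stands next to C1. The bond to ask about now is C1-S6. C1-S6 at the transition state of the ethyl member, 2.43 Å, is longer than that bond at the transition state of the oxazol-2-yl member, 2.29 Å. The methylene end of the ring comes then. C5-S6 at the transition state of the oxazol-2-yl member, 2.39 Å, is longer than that bond at the transition state of the ethyl member, 2.29 Å. Read within each member, C1-S6 at the transition state of the ethyl member, 2.43 Å, is longer than C5-S6, 2.29 Å, and C5-S6 at the transition state of the oxazol-2-yl member, 2.39 Å, is longer than C1-S6, 2.29 Å. Along the path, the transition state is central in both members. On how far the bonds have changed, the bond orders are of Wiberg's kind, in the IAO basis, at B3LYP-D3(BJ)/def2-SVP, and the two members are about the same in the mean share of their change in bond order that the two breaking bonds have made and the synchronicity, all at the transition state. The step ends in the diene and sulfur dioxide, and the reaction energy in electronic energy between the separate, relaxed molecules of the two sides at ωB97M-V/def2-TZVP//B3LYP-D3(BJ)/def2-SVP in the gas phase for the oxazol-2-yl member, 18.6 kcal/mol, and that for the ethyl member, 19.3 kcal/mol, are about the same. Beside these stands a last pair of energies. The barrier in electronic energy above the reactant at its lowest located minimum at B3LYP-D3(BJ)/def2-SVP in the gas phase for the ethyl member, 20.7 kcal/mol, is higher than that for the oxazol-2-yl member, 19.1 kcal/mol. Does the C5-S6 distance at the transition state go along with the barrier here? In this pair the lower barrier in electronic energy above the reactant at its lowest located minimum at ωB97M-V/def2-TZVP//B3LYP-D3(BJ)/def2-SVP in the gas phase goes with the longer C5-S6 distance at the transition state.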